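Take this reaction, `C[Si:6](C)(C)[O:5]/[CH:1]=[CH:3]\[C:8](CC#N)=[O:7]>>C[Si:6](C)(C)[O:7]/[C:8](CC#N)=[CH:3]\[CH:1]=[O:5]`, and start with the groups that stand on the reacting atoms. The step drawn here, read from left to right, is a 1,5-shift of a silyl group between the two oxygens of a silyl enol ether of a 1,3-dicarbonyl compound. What do you have on the left? A trimethylsilyl group, Si6 with its three methyl groups, stands on O5, and O5 stands on C1. C1 carries one hydrogen and is joined by a double bond to C3, which also carries one hydrogen. C3 is joined by a single bond to C8, the carbon of a ketone, with O7 as its carbonyl oxygen. What else sits on C8? A cyanomethyl group: a methylene carbon with the cyano group on it. The three carbons C1, C3 and C8 thus lie between O5 and O7. The drawing also puts O5 and C8 on the same side of the C3-C1 double bond. Which bonds must change? The O5-Si6 bond breaks and the O7-Si6 bond forms. The C1-O5 bond rises to a double bond, and the C3-C1 bond drops to a single bond. The C8-C3 bond rises to a double bond, and the O7-C8 bond drops to a single bond. What stays untouched? The cyanomethyl group, the hydrogens on C1 and C3, and the three methyl groups on silicon keep their bonds. And what is new in the product? C1 is now an aldehyde carbon bearing O5 as its carbonyl oxygen, C8 bears the trimethylsilyl group through O7, and O7 and C1 stand on the same side of the new C8-C3 double bond. Geometries from B3LYP-D3(BJ)/def2-SVP; on them electronic energies in the gas phase, barriers from the reactant at its lowest located minimum. Between B3LYP-D3(BJ)/def2-SVP and ωB97M-V/def2-TZVP this step's barrier moves by +0.8 kcal/mol: from 14.2 kcal/mol to 15.0 kcal/mol. In its class, 49 steps computed alike, the same change comes to +0.1 kcal/mol in the median and to between -0.5 kcal/mol and +0.5 kcal/mol in eight of ten: this step lies over the upper end of that span. The class's median move, +0.1 kcal/mol, is small: what counts on a next step of this class computed alike is the allowance: the barrier at B3LYP-D3(BJ)/def2-SVP with the median added came within 0.6 kcal/mol of the barrier at ωB97M-V/def2-TZVP in eight of ten or more of these steps. This step's own sum, 14.3 kcal/mol, misses its barrier at ωB97M-V/def2-TZVP by 0.7 kcal/mol: more than the allowance.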